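`COB(OC)[C@@H]1C[C@@:6]2(C)[N:8]=[N:9][C@@H:7]1[N:4]=[N:1]2>>COB(OC)[C@@H]1C[C:6](C)=[N:8][N:9]=[CH:7]1.[N:4]#[N:1]`

`C[C@@:6]12CC[C@@H:7]([N:9]=[N:8]1)[N:4]=[N:1]2>>C[C:6]1=[N:8][N:9]=[CH:7]CC1.[N:4]#[N:1]`

The pair shown is made of two reactions of a single class: each time, from left to right as drawn, a retro-Diels-Alder loss of dinitrogen from the bridged adduct of an azine and an alkene or allene.

Both reactions start from the same core on the left-hand side: a bicycle with bridgehead carbons C6 and C7, where C6 carries a methyl group and C7 a hydrogen. Three bridges join these two carbons: N8 and N9 as one double-bonded pair of nitrogens, N1 and N4 as another, and a two-carbon bridge. The right-hand side holds two molecules: a six-membered ring made of C6, N8, N9, C7 and the two bridge carbons, and free dinitrogen made of N1 and N4.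

For the dimethoxyboryl member and the hydrogen member alike, C6-N1 breaks and N4-C7 breaks. C6-N8 rises to a double bond, and so does C7-N9. N9-N8 drops to a single bond. N1-N4, drawn double on the left, is a triple bond on the right.

The one group that is changed stands on the bridge carbon bonded to C7: the dimethoxyboryl member has the dimethoxyboryl group there, joined through boron, and the hydrogen member has a hydrogen. On each side of the reaction, this carbon is next to C7, and one methylene carbon separates it from C6.

What is compared throughout is the electronic reaction energy in the gas phase; one definition serves both members: right-hand side less left-hand side, taken between the separate, relaxed molecules of the two sides; a difference of 1.0 kcal/mol or less is too close to call; above that, the lower reaction energy is the more negative or less positive one; structures are not part of the comparison: reactants and products are those optimised at B3LYP-D3(BJ)/def2-SVP for both levels.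

The dimethoxyboryl member's reaction energy at M06-2X/def2-TZVP amounts to -39.3 kcal/mol, the hydrogen member's to -37.3 kcal/mol; the two differ by 2.0 kcal/mol, with the dimethoxyboryl member the lower.

The reaction energies at ωB97M-V/def2-TZVP are -37.1 kcal/mol (the dimethoxyboryl member) and -35.4 kcal/mol (the hydrogen member); the two differ by 1.7 kcal/mol, with the dimethoxyboryl member the lower.

The difference, the hydrogen member's reaction energy less the dimethoxyboryl member's, is what a formal exchange would cost or give: the hydrogen member's reaction forwards together with the dimethoxyboryl member's backwards.

The dimethoxyboryl member's reaction energy shifts by +2.2 kcal/mol between M06-2X/def2-TZVP and ωB97M-V/def2-TZVP; the hydrogen member's shifts by +1.9 kcal/mol; with its sign, the difference is +2.0 kcal/mol before and +1.7 kcal/mol after the change, 0.3 kcal/mol apart.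

Within the class (416 counted pairs from 385 reactions), the median shift of a reaction energy is 2.0 kcal/mol in size, the median change of a difference 0.2 kcal/mol; eight in ten differences change by 0.3 kcal/mol or less; of 201 pairs with a lower member at M06-2X/def2-TZVP, that member is still the lower at ωB97M-V/def2-TZVP in 183, the other one in none, and the call is too close in 18; the pairs counted for the class include this pair.

In the case of one more pair from this class, no correction is applied: the difference at M06-2X/def2-TZVP is taken over at ωB97M-V/def2-TZVP, and eight times out of ten that misses by 0.3 kcal/mol or less; the ranking is kept in 183 of 201 ranked pairs; single reaction energies are shifted at least twice as much, 2.0 kcal/mol against 0.2 kcal/mol in the median; whether either level is right in itself, these counts do not say.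

For this pair the rule is off by 0.3 kcal/mol, a miss within the 0.3 kcal/mol that covers eight pairs in ten; at M06-2X/def2-TZVP as at ωB97M-V/def2-TZVP, the lower reaction energy belongs to the dimethoxyboryl member.

How often such an estimate holds was counted on some computed cases of the class; for further cases it may hold less often.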